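In `O=[N+:3]([O-])[C:5]1([C:1](=[O:9])[O-:2])CC(C(F)(F)F)(C(F)(F)F)C1>>[O:9]=[C:1]=[O:2].[O-][N+:3]([O-])=[C:5]1CC(C(F)(F)F)(C(F)(F)F)C1` one bond has to break, C1-C5, and none is drawn as forming. As drawn, from left to right, this step is a loss of carbon dioxide from a nitroacetate anion. C5 carries both the carboxylate carbon C1 and the nitrogen N3 of the nitro group. The ring of the reactant has four members, and one ring carbon bears two trifluoromethyl groups. As drawn, O2-C1 rises to a double bond, C5-N3 rises to a double bond, and the double bond from N3 to one of its oxygens drops to a single bond.

What has to be known next? How high does the saddle point of this step stand above the reactant? When somebody quotes "the barrier", which kind of energy is meant, and how far apart do the kinds stand? And where does the step end, measured from where it began?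

A number means nothing until its convention is fixed. Unless the sentence names something else, read every energy as electronic energy at ωB97M-V/def2-TZVP on geometries from B3LYP-D3(BJ)/ma-def2-SVP (with p functions on hydrogen) in a conductor-like polarizable continuum model of water and every barrier as measured from the reactant at its lowest located minimum; the geometries were optimised in that medium too. On that footing the calculation finds a barrier that comes to 16.2 kcal/mol in electronic energy above the reactant at its lowest located minimum at ωB97M-V/def2-TZVP//B3LYP-D3(BJ)/ma-def2-SVP (with p functions on hydrogen) in a conductor-like polarizable continuum model of water.

What happens to that figure once the nuclei vibrate? Going from electronic energy to electronic energy with zero-point energy at B3LYP-D3(BJ)/ma-def2-SVP (with p functions on hydrogen) in a conductor-like polarizable continuum model of water lowers the barrier, counted from the reactant at its lowest located minimum, by 1.7 kcal/mol. The figure for this kind of energy is a barrier that comes to 14.5 kcal/mol in electronic energy with zero-point energy above the reactant at its lowest located minimum at ωB97M-V/def2-TZVP//B3LYP-D3(BJ)/ma-def2-SVP (with p functions on hydrogen) in a conductor-like polarizable continuum model of water.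

The enthalpy of activation is the difference in heat content, at constant pressure, between the transition state and the reactant. What does the thermal correction do here? Going from electronic energy to enthalpy at B3LYP-D3(BJ)/ma-def2-SVP (with p functions on hydrogen) in a conductor-like polarizable continuum model of water lowers the barrier, counted from the reactant at its lowest located minimum, by 1.5 kcal/mol. The barrier of this kind is a barrier that comes to 14.7 kcal/mol in enthalpy above the reactant at its lowest located minimum at ωB97M-V/def2-TZVP//B3LYP-D3(BJ)/ma-def2-SVP (with p functions on hydrogen) in a conductor-like polarizable continuum model of water.

Free energy is the quantity a sceptic asks for next. The harmonic treatment gives a barrier that comes to 14.4 kcal/mol in free energy (harmonic, 1 atm) above the reactant at its lowest located minimum at ωB97M-V/def2-TZVP//B3LYP-D3(BJ)/ma-def2-SVP (with p functions on hydrogen) in a conductor-like polarizable continuum model of water. How much hangs on the treatment of the low modes? The computed figure with that treatment is a barrier that comes to 14.3 kcal/mol in free energy (low modes after Grimme, 1 atm) above the reactant at its lowest located minimum at ωB97M-V/def2-TZVP//B3LYP-D3(BJ)/ma-def2-SVP (with p functions on hydrogen) in a conductor-like polarizable continuum model of water.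

One choice remains open, the standard state. For the harmonic treatment the calculation has a barrier that comes to 14.4 kcal/mol in free energy (harmonic, 1 M) above the reactant at its lowest located minimum at ωB97M-V/def2-TZVP//B3LYP-D3(BJ)/ma-def2-SVP (with p functions on hydrogen) in a conductor-like polarizable continuum model of water. With the low modes treated as before, the value is a barrier that comes to 14.3 kcal/mol in free energy (low modes after Grimme, 1 M) above the reactant at its lowest located minimum at ωB97M-V/def2-TZVP//B3LYP-D3(BJ)/ma-def2-SVP (with p functions on hydrogen) in a conductor-like polarizable continuum model of water.

Where does the step lead? The step has a reaction energy of 10.4 kcal/mol in electronic energy between the minima at the two ends of the path at ωB97M-V/def2-TZVP//B3LYP-D3(BJ)/ma-def2-SVP (with p functions on hydrogen) in a conductor-like polarizable continuum model of water. It also shows a reaction energy of 8.8 kcal/mol in electronic energy between the minima at the two ends of the path at B3LYP-D3(BJ)/ma-def2-SVP (with p functions on hydrogen) in a conductor-like polarizable continuum model of water.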